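`[Pd+:5](<-[OH:3][B-:6]1(OCCO1)[c:4]1ccc(F)cc1)([c:1]1c2[C@@H]3NC(=N[C@]34CCCN4C(=O)c2[nH]c1)N)<-[P:2](c1ccccc1)(c1ccccc1)c1ccccc1`

Next to Pd5 sit the pyrrole carbon C1, the phosphorus P2 and the hydroxyl oxygen O3. You asked how the fluorophenyl ring on boron reaches that metal. Here is the step: `[Pd+:5](<-[OH:3][B-:6]1(OCCO1)[c:4]1ccc(F)cc1)([c:1]1c2[C@@H]3NC(=N[C@]34CCCN4C(=O)c2[nH]c1)N)<-[P:2](c1ccccc1)(c1ccccc1)c1ccccc1>>[Pd:5]([c:4]1ccc(cc1)F)(<-[OH:3][B:6]1OCCO1)([c:1]1c2[C@@H]3NC(N)=N[C@@]43CCCN4C(=O)c2[nH]c1)<-[P:2](c1ccccc1)(c1ccccc1)c1ccccc1`. P2 belongs to triphenylphosphine. Boron B6 holds O3, the glycol ring and the fluorophenyl ring. At the start C4 is bound to B6 and already reaches the fourth site on Pd5. The drawing puts a positive charge on Pd5 and a negative charge on B6 at the start, and both charges are gone at the end. As drawn, the step is a transmetalation from a bound boronate. The bond Pd5-C4 is completed, and C4-B6 is lost. The origin of both energies and geometries is the neural network potential OrbMol v2.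

The forecaster looked at the drawing and saw a cationic square-planar palladium, with the strongly donating heteroaryl carbon opposite the hydroxyl oxygen and the phosphine opposite the ipso carbon. That arrangement struck the forecaster as preorganised, with palladium, O3, B6 and C4 already forming a small ring, and little reorganisation seemed necessary beyond sliding the ipso carbon towards the metal while boron relaxed to planar. The para fluorine seemed to matter only slightly, and the glycol ester seemed likely to make the planar boron product comfortable. The ring strain and the poor place opposite the phosphine still pointed to a real but modest barrier, with a saddle point fairly early to central. The forecaster also judged the step clearly downhill in the gas phase, for a weak contact became a full metal-aryl bond and the charge separation between metal and boron vanished. The weak hold of the neutral boron ester through O3, opposite the donating carbon, seemed to limit that gain.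

Now to the calculation. The potential was built to copy ωB97M-V/def2-TZVPD. Around Pd5, C4 faces P2 and O3 faces C1 at the top of the barrier. Follow the fluorophenyl ring first, as it moves between the two atoms. Pd5-C4 goes from 2.32 Å in the starting form to 2.15 Å at the top of the barrier and to 2.05 Å in the final form. C4-B6 runs from 1.64 Å in the starting form to 1.99 Å at the top of the barrier. The forecast gave a length for each bond at the transition state, and here are the verdicts. The guess for the forming bond at the transition state, 2.20 Å, proved 0.05 Å too long. For the breaking bond at the saddle point the guess came to 1.90 Å, 0.09 Å too short. The angle Pd5-C4-B6 moves from 85° in the starting form to 76° at the top of the barrier. Now turn to the neighbours of the metal. At the top of the barrier the angle P2-Pd5-C4 is 174°, in the final form 172°. In the starting form Pd5-P2 is 2.25 Å, at the top of the barrier 2.30 Å, in the final form 2.37 Å. Pd5-C1 stays at 1.97 Å throughout. O3 stays on both Pd5 and B6 in the final form, and the glycol ring stays on boron. B6-O3 measures 1.46 Å at the top of the barrier, against 1.55 Å in the starting form and 1.38 Å in the final form.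

Energies come next. Only this step of the coupling was computed, starting from the bound boronate. Each value below belongs to that single step. Numbers mean gas-phase electronic energy, measured from the first minimum, except where stated. The step takes a climb of 10.0 kcal/mol in electronic energy to the saddle point. The barrier rests on one initial conformer. The guess for the barrier in electronic energy, 11.0 kcal/mol, lay 1.0 kcal/mol too high. The same saddle point carries a free energy barrier of 9.2 kcal/mol at 298 K (low modes treated after Grimme). The end lies 3.5 kcal/mol below the start in electronic energy. The guess for the end minus the start in electronic energy, -14.0 kcal/mol, lay 10.5 kcal/mol too low. In free energy at 298 K, the end minus the start is -4.3 kcal/mol. The final form faces a return barrier of 13.5 kcal/mol in electronic energy.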